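Student: Which bonds change in this step, and what can I carry from it to a further step of its class?

Tutor: Take the drawing first, `C1C[C:5]([CH:1]=[CH2:6])=[CH:7]C1.COC[CH:4]=[S:9]>>COC[C@@H:4]1[C@H:7]2CCC[C:5]2=[CH:1][CH2:6][S:9]1`, and look at what stands on the atoms that react. The step drawn here, read from left to right, is a hetero-Diels-Alder reaction of a diene with a thiocarbonyl compound. In the first molecule, C6 is the methylene end of a vinyl group, and that group is attached through C1 to C5. C5 is a carbon of a cyclopentene ring and is doubly bonded to C7, which carries one hydrogen and a ring methylene. In the second molecule, C4 is doubly bonded to S9 and carries one hydrogen and the methoxymethyl group. Going to the product side, C7-C4 forms and C6-S9 forms. C4-S9 drops to a single bond, C7-C5 drops to a single bond, C1-C6 drops to a single bond, and C5-C1 rises to a double bond. The product is one molecule with a six-membered ring of S9, C4, C7, C5, C1 and C6, which shares C5 and C7 with the five-membered carbon ring. The double bond at C5 lies outside the five-membered ring. C4 and C7 are the two stereocentres drawn in the product.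

Each reaction energy is taken between the separate, relaxed molecules of the two sides; electronic energies in the gas phase are used throughout; the two levels differ in how the energy is computed, not in the structures: the geometries are those of B3LYP-D3(BJ)/def2-SVP. This step's reaction energy reads -42.3 kcal/mol at B3LYP-D3(BJ)/def2-SVP and -36.3 kcal/mol at B3LYP-D3(BJ)/def2-TZVP; the shift is +6.0 kcal/mol. Among the 160 steps counted for this class, the median shift is +5.4 kcal/mol, with eight of ten between +4.4 kcal/mol and +6.3 kcal/mol; not among those counted, this step lies inside that span. On a further step of the class, the estimate of the reaction energy at B3LYP-D3(BJ)/def2-TZVP is the value at B3LYP-D3(BJ)/def2-SVP plus 5.4 kcal/mol, usually to within 1.0 kcal/mol (how far that span reaches from its median); that margin is on the change of level alone. This step by the rule: -42.3 kcal/mol plus 5.4 kcal/mol comes to -36.9 kcal/mol; the calculation at B3LYP-D3(BJ)/def2-TZVP has -36.3 kcal/mol; the difference, 0.6 kcal/mol, is inside the margin; without the median shift the two values lie 6.0 kcal/mol apart.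

How often such an estimate holds was counted on some computed cases of the class; for further cases it may hold less often.

This step's reaction energy is better taken from ωB97M-V/def2-TZVP, which on the same geometries gives -44.1 kcal/mol.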